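`C=C(/[C:6](N)=[CH:3]\O)[NH:5]C`

An amino group on C6, a hydroxyl group and a hydrogen on C3, and a methyl group and a hydrogen on N5 stand at the reacting atoms of `C=C(/[C:6](N)=[CH:3]\O)[NH:5]C>>C=C1[C-:6](N)[C@H:3](O)[N@@H+:5]1C`. In this step, as in every member of its class, a carbon-nitrogen bond forms and a carbon-carbon double bond becomes a single bond; the members are steps that start from one molecule, all from a public data set and recomputed here. For the class it counts which bonds change and which of them share an atom, nothing else in the molecule; no member has more than 10 non-hydrogen atoms. The reactant is an uncharged open chain of eight non-hydrogen atoms built on a diene. A methylene end is double-bonded to a central carbon, that central carbon carries N5 of the methylamino group and is joined by a single bond to C6, and C6 is double-bonded to C3. The double bond between C6 and C3 is at once an enol, through the hydroxyl group on C3, and an enamine, through the amino group on C6. Two carbons, the central carbon and C6, lie between N5 and C3. N5-C3 forms and C6-C3 drops to a single bond. The product holds a new four-membered ring of three carbons and one nitrogen. N5 now bears a formal positive charge, C6 bears a formal negative charge, and C3 is a saturated carbon joined to N5, C6, its hydroxyl group and its hydrogen. C3 and N5 are drawn as stereocentres. Both barriers count from the minimum at the reactant end of the path, at B3LYP-D3(BJ)/def2-SVP, with geometries and harmonic frequencies of that level, as an ideal gas at 298.15 K and 1 atm; in this class one molecule passes through the saddle point. To reach a free energy of activation the electronic barrier is corrected for zero-point energy, for thermal enthalpy and, through minus the temperature times its change, for entropy. In free energy the barrier of this step reads 61.4 kcal/mol, in electronic energy 64.6 kcal/mol: they differ by the correction, -3.2 kcal/mol. -0.6 kcal/mol is the entropy term by itself: translation and nearly all rotation of the single molecule carry through to the saddle point unchanged. Among 77 steps of this class the correction runs from -2.6 kcal/mol to 0.0 kcal/mol in four cases of five, with -1.3 kcal/mol as its median; the step told here lies under that range. With only the electronic barrier of a further step in hand: take off 1.3 kcal/mol, keep 1.3 kcal/mol as margin; at least four of five counted steps lay inside. Applied here the rule yields 63.3 kcal/mol, the calculation 61.4 kcal/mol; that leaves 1.9 kcal/mol, which is outside the margin.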